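`CC[S@:3]([CH2:6][CH3:8])=[N:5]C(=O)c1cccc(C#N)c1`

At first sight of the structures the forecaster thought of N5 reaching toward the hydrogen H8 on C8. The step as drawn is `CC[S@:3]([CH2:6][CH3:8])=[N:5]C(=O)c1cccc(C#N)c1>>[CH2:8]=[CH2:6].CC[S:3][NH:5]C(=O)c1cccc(C#N)c1`.

The step drawn here, read from left to right, is a syn elimination of a sulfilimine over five centres, the nitrogen taking the beta hydrogen, giving an alkene and a sulfenamide.

How high should the barrier be? The forecaster reasoned that the acyl group on N5, with its cyano-bearing ring, would drain electron density from the nitrogen. It reasoned that this would make N5 a weaker internal base and push the barrier up. The forecaster argued that the polarized sulfur-nitrogen unit should be eager to eliminate. It judged that the ethyl groups would offer an unactivated primary hydrogen and give the incipient double bond no extra help. The forecaster concluded that these points would fix a single figure for the barrier.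

What should the transition state look like? The forecaster expected the alkene and the neutral sulfenamide to lie uphill of the reactant in electronic energy. It reasoned that an uphill step should have a transition state resembling its products. The forecaster expected C6-S3 to be strongly stretched and the new H8-N5 bond to be short already. It concluded that the transition state would be late.

What stands at the top of the path? The calculation locates a saddle point with a single imaginary frequency of 1128i cm-1. The motion in that mode divides among the bonds. Of the stretching of the three forming and breaking bonds in the imaginary mode, H8-N5 makes up 53%. Of the stretching of the three forming and breaking bonds in the imaginary mode, C6-S3 makes up 0%.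

How high is that saddle point? What follows is electronic energy at ωB97M-V/def2-TZVP on geometries from B3LYP-D3(BJ)/def2-SVP in the gas phase, with each barrier counted from the reactant at its lowest located minimum, wherever nothing else is named. The calculation gives a barrier that comes to 36.9 kcal/mol in electronic energy above the reactant at its lowest located minimum at ωB97M-V/def2-TZVP//B3LYP-D3(BJ)/def2-SVP in the gas phase. The blind forecast of 29.0 kcal/mol for the barrier in electronic energy above the reactant at its lowest located minimum at ωB97M-V/def2-TZVP//B3LYP-D3(BJ)/def2-SVP in the gas phase was 7.9 kcal/mol too low.

What separates the two sides of the step? The balance between them comes out as an 8.4 kcal/mol reaction energy in electronic energy between the separate, relaxed molecules of the two sides at ωB97M-V/def2-TZVP//B3LYP-D3(BJ)/def2-SVP in the gas phase.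

Now the bond to sulfur, the one that breaks as the alkene leaves. The path opens with C6-S3 at 1.85 Å at the reactant end of the path, and the saddle point has C6-S3 at 2.42 Å at the transition state. The forecast of 2.38 Å for C6-S3 was 0.04 Å too short, which counts as a hit.

Next comes the bond that forms at the nitrogen. The new bond ends with H8-N5 at 1.02 Å at the product end of the path, and the saddle point has H8-N5 at 1.39 Å at the transition state. The forecast of 1.32 Å for H8-N5 was 0.07 Å too short, which counts as a hit.

The hydrogen also has its old bond to carbon. That side of the transfer shows H8-C8 at 1.10 Å at the reactant end of the path, and then H8-C8 at 1.31 Å at the transition state.

Where does the charge sit on the two heteroatoms? By bond order is meant the Wiberg bond order in the IAO basis, by charge the IAO charge, at B3LYP-D3(BJ)/def2-SVP. The calculation sets S3 with a charge of 0.86 e at the reactant end of the path beside S3 with a charge of 0.50 e at the transition state. At the nitrogen it sets N5 with a charge of -0.69 e at the reactant end of the path beside N5 with a charge of -0.56 e at the transition state.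

How far have the bonds come at the saddle point? The optimised structure has an H8-N5 bond order of 0.39, an H8-C8 bond order of 0.51 and a C6-S3 bond order of 0.43. Between the two carbons of the departing alkene stands a C8-C6 bond order of 1.38. The bond order of H8-C8 at the transition state, 0.51, is larger than that of C6-S3, 0.43.

What of the hydrogen passing from C8 to N5? Along the path H8-C8 and H8-N5 change together. H8-C8 and H8-N5 are about equally far along at the transition state.

One question remains, the shape of the whole path and the place of the saddle point on it. The path has a single stage. On average the three forming and breaking bonds stand at 48% of their change in bond order at the transition state. The blind forecast that the transition state would be late does not hold: the transition state is central.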